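The reactant `[CH2:3]=[CH:6]/[CH:9]=[CH:8]\[C@H:2](C)OC(C)C` is an ether built around the stereocentre C2. This carbon carries four different groups: the hydrogen H2, a methyl group, an isopropoxy group bound through its oxygen, and a chain of four carbons that starts at C8. Along that chain, C8 and C9 share a double bond drawn cis, and C6 and C3 share a second double bond that ends in a methylene group at C3. The cis double bond places C2 and C6 on the same side of C8-C9. H2 thus stands at one end of a stretch of five carbons, and C3 stands at the other.

The step moves H2 along this stretch, and with its reacting atoms labelled it reads `CC(C)O[C@@H:2](C)/[CH:8]=[CH:9]\[CH:6]=[CH2:3]>>CC(C)O/[C:2](C)=[CH:8]\[CH:9]=[CH:6]/[CH3:3]`. H2-C3 forms and H2-C2 breaks. C2-C8 rises to a double bond and C9-C6 rises to a double bond, while C8-C9 drops to a single bond and C6-C3 drops to a single bond. C2 ends as an alkene carbon that still bears its methyl and isopropoxy groups, and C3 ends as a methyl carbon.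

Both paths start from this one reactant and change exactly these bonds, and they go by the names of their products. The ZZ-alkenes path ends in `[CH3:3]/[CH:6]=[CH:9]\[CH:8]=[C:2](\C)OC(C)C`, and the EZ-alkenes path ends in `[CH3:3]/[CH:6]=[CH:9]\[CH:8]=[C:2](/C)OC(C)C`. The two products differ at C2-C8 alone. In the ZZ-alkenes product the isopropoxy group stands on the same side of C2-C8 as C9, and in the EZ-alkenes product the methyl group stands there.

The forecaster reasoned that the group ending beside C9 would point inward at the transition state. It thought that this inner group would sit close to the region near C3 and, mistakenly, to the hydrogen on C9, which points outward, away from that group. The forecaster judged that a methyl group would take up more room at that position than an oxygen with a rotatable isopropyl group. It reasoned that the oxygen lone pairs would interact slightly favourably with the migrating hydrogen. The forecaster assumed that any help from the alkoxy group in breaking C2-H2 would cancel between the two paths. The forecaster expected that the ZZ-alkenes path would have the lower barrier.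

What follows is electronic energy at ωB97M-V/def2-TZVP on geometries from B3LYP-D3(BJ)/def2-SVP in the gas phase wherever nothing else is named, with each barrier counted from the reactant at its lowest located minimum. The blind forecast that the ZZ-alkenes path would have the lower barrier does not hold: the barrier in electronic energy above the reactant at its lowest located minimum at ωB97M-V/def2-TZVP//B3LYP-D3(BJ)/def2-SVP in the gas phase on the ZZ-alkenes path, 37.0 kcal/mol, and that on the EZ-alkenes path, 36.1 kcal/mol, are about the same.

Set side by side, the barrier in electronic energy above the reactant at its lowest located minimum at ωB97M-V/def2-TZVP//B3LYP-D3(BJ)/def2-SVP in the gas phase of the EZ-alkenes path and that of the ZZ-alkenes path lie 0.9 kcal/mol apart, which counts as about the same. The EZ-alkenes path and the ZZ-alkenes path lie too close to name a winner.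

The structures of the two saddle points remain to be compared, and in each of them H2 is passing from C2 to C3. By bond order is meant the Wiberg bond order in the IAO basis, by charge the IAO charge, at B3LYP-D3(BJ)/def2-SVP. For the migrating hydrogen, H2-C2 and H2-C3 are about equally far along at the ZZ-alkenes transition state, and H2-C2 and H2-C3 are about equally far along at the EZ-alkenes transition state. Along the reaction path as a whole, the transition state is central in both paths. Across the reacting atoms, the two paths are about the same in the share of its change in bond order that H2-C3 has made, the share of its change in bond order that H2-C2 has made, the charge on H2, the charge on C2 and the charge on C3, all at the transition state.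

Turning to the two products, the reaction energy in electronic energy between the separate, relaxed molecules of the two sides at ωB97M-V/def2-TZVP//B3LYP-D3(BJ)/def2-SVP in the gas phase on the ZZ-alkenes path, -7.1 kcal/mol, and that on the EZ-alkenes path, -8.0 kcal/mol, are about the same. Read with the method that produced the geometries, the barrier in electronic energy above the reactant at its lowest located minimum at B3LYP-D3(BJ)/def2-SVP in the gas phase on the ZZ-alkenes path, 32.6 kcal/mol, and that on the EZ-alkenes path, 31.8 kcal/mol, are about the same.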